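I begin with what is drawn: `c1c(C[N:5]2[C@@H](CSC2)C(=O)NO)ccc(c1)-c1ccccc1.C[CH2:3][Br:2]>>C[CH2:3][N@@+:5]1(Cc2ccc(-c3ccccc3)cc2)CSC[C@H]1C(=O)NO.[Br-:2]`. The substrate has a five-membered ring with one sulfur and one nitrogen. N5 is that nitrogen. It bears a methylene group that carries a biphenyl group. One ring neighbour of N5 is a methylene joined to the sulfur. The other is a ring carbon bearing the hydroxamic acid group. C3 is the methylene of the bromoethane, and it bears a methyl group and Br2. N5-C3 forms. C3-Br2 breaks. In the product N5 carries four carbons and a formal positive charge, and Br2 is a bromide anion.

The drawing shows a substitution of halide by a tertiary amine.

What is the barrier? Which kind of energy do I quote? From which zero do I count? I settle the convention now: the zero is the separated molecules, in gas-phase electronic energy, unless noted. OrbMol v2 (a neural network potential) produced both geometries and energies.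

I take the bare electronic energy as my opening figure. For this step the calculation finds a barrier that comes to 33.9 kcal/mol above the isolated molecules, in electronic energy. The path began from one initial conformer.

Now I turn to free energy. The treatment of low modes after Grimme places each vibration's entropy between that of a harmonic oscillator and that of a free rotor, closer to the rotor the softer the vibration, while zero-point energy and enthalpy stay harmonic. With that treatment the same saddle point has a barrier that comes to 48.8 kcal/mol above the separate molecules, in free energy (298 K, 1 atm, low modes treated after Grimme). In free energy, the barrier from the isolated molecules is 14.9 kcal/mol above its value in electronic energy.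

Next I change the zero. What do I get if I count from the two partners in contact? The computed answer is a barrier that comes to 40.2 kcal/mol above the partners' complex, in electronic energy. From the partners' complex the electronic barrier is 6.3 kcal/mol higher than from the isolated molecules. The free-energy counterpart is a barrier that comes to 41.8 kcal/mol above the partners' complex, in free energy. The potential aims to copy ωB97M-V with def2-TZVPD.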